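The labelled reaction names the bonds that have to be made and broken: `CC(C)(C)[C@@H:2]1[CH2:6][C:1](=O)[O:7]1>>CC(C)(C)[CH:2]=[CH2:6].O=[C:1]=[O:7]`. As drawn, from left to right, this step is a loss of carbon dioxide from a beta-lactone ([2+2] cycloreversion to an alkene).

The reactant, `CC(C)(C)[C@@H:2]1[CH2:6][C:1](=O)[O:7]1`, is a four-membered ring of C2, C6, C1 and O7. C1 is the carbonyl carbon of this ring: it carries an oxygen outside the ring through a double bond, and its two ring neighbours are C6 and O7. O7 is the singly bonded oxygen of the cyclic ester, and it links C1 to C2. C2 is the one stereocentre of the molecule, drawn as a single configuration; beyond its ring bonds to O7 and C6, it bears one hydrogen and a tert-butyl group. C6 is a methylene carbon between C2 and C1, with two hydrogens and no other substituent. The three methyl groups of the tert-butyl group stand on its quaternary carbon, which is joined to C2.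

All four ring bonds take part in the change. C6-C1 breaks, which parts the methylene carbon from the carbonyl carbon. C2-O7 breaks, which parts the ring oxygen from the carbon that bears the tert-butyl group. C6-C2 rises to a double bond, and O7-C1 rises to a double bond. The bond from C1 to the carbonyl oxygen is drawn double on both sides, and the hydrogens stay where they are drawn, one on C2 and two on C6.

Two molecules now stand in place of the ring. One is the terminal alkene `[CH2:6]=[CH:2]C(C)(C)C`, with no stereocentre left at C2, and the other is carbon dioxide, `O=[C:1]=[O:7]`, with C1 as its central carbon.

Both barriers count from the reactant at its lowest located minimum, at B3LYP-D3(BJ)/def2-SVP in the gas phase, with geometries and harmonic frequencies of that level; in this class one molecule passes through the saddle point. Zero-point energy is what a molecule's vibrations keep at absolute zero; a barrier takes in its change from starting point to saddle point. This reaction's barrier: 36.3 kcal/mol in electronic energy, 33.8 kcal/mol with zero-point energy; the correction is -2.5 kcal/mol. 170 reactions counted for the class: a median correction of -2.4 kcal/mol, four in five between -2.8 kcal/mol and -2.0 kcal/mol. Among these reactions a correction of -2.4 kcal/mol brought the electronic barrier to the one with zero-point energy, within a margin of 0.4 kcal/mol, in at least four cases in five. 36.3 kcal/mol less 2.4 kcal/mol leaves 33.9 kcal/mol; computed: 33.8 kcal/mol; the gap, 0.1 kcal/mol, lies inside the margin.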